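How does this azide join this alkyne, step by step along the path?

Good question, and the place to begin is the drawing itself: `COC[N:8]=[N+:4]=[N-:7].c1cc([C:9]#[CH:2])co1>>COC[n:8]1[n:4][n:7][cH:2][c:9]1-c1ccoc1`. Take the azide `COC[N:8]=[N+:4]=[N-:7]` on its own. Its three nitrogens form a chain, with N4 in the middle, N8 at one end and N7 at the other. N4 carries the formal positive charge and N7 the formal negative charge. N8 is bonded to a methylene group, and that methylene group is bonded to the oxygen of a methoxy group. Now the alkyne `[CH:2]#[C:9]c1ccoc1`. C9 and C2 are joined by the triple bond; C9 is bonded to a furan ring, and C2 carries a hydrogen. The furan ring has four carbons and an oxygen, and it stands on both sides of the arrow as the same ring.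

On the right of the arrow stands `COC[n:8]1[n:4][n:7][cH:2][c:9]1-c1ccoc1`. Read around its new five-membered ring and you meet three nitrogens and two carbons. N4 still stands between N8 and N7, and C9 and C2 are still neighbours. N8 keeps the methylene group and is now bonded to C9, which keeps the furan ring. N7 is now bonded to C2, which keeps its hydrogen. So two bonds form, N8-C9 and N7-C2. Every atom on the left stands on the right, so the two molecules become one.

The step drawn here, read from left to right, is a 1,3-dipolar cycloaddition of an azide to an alkyne.

We need two conventions for the walk along the path. The setting, unless another is named: electronic energy, B3LYP-D3(BJ)/def2-SVP, the gas phase, with a barrier measured from the complex of the two partners. Bond orders are Wiberg bond orders in the IAO basis.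

The path runs in one stage. Look at the pair N8 and C9, and at the pair N7 and C2. The point at 3% of the stretch of the path in which the bonds change has an electronic energy at B3LYP-D3(BJ)/def2-SVP in the gas phase of 12.4 kcal/mol above the complex of the two partners, with 2.49 Å for N8-C9 (bond order 0.07), 2.46 Å for N7-C2 (0.08).

Where does the transition state lie? The transition state comes at 30% of the stretch of the path in which the bonds change. At the transition state the two forming bonds stand, on average, at 22% of their change in bond order; under 40% counts as early and over 60% as late, so it is early; the per cent of the stretch measures something else, the place on the way.

How high does it stand? The calculation gives a 19.1 kcal/mol barrier in electronic energy above the complex of the two partners at B3LYP-D3(BJ)/def2-SVP in the gas phase. Beside it stands a 23.0 kcal/mol barrier in electronic energy above the complex of the two partners at ωB97M-V/def2-TZVP//B3LYP-D3(BJ)/def2-SVP in the gas phase.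

Return once more to N8-C9 and N7-C2. The point at 50% of the stretch of the path in which the bonds change has an electronic energy at B3LYP-D3(BJ)/def2-SVP in the gas phase of 11.7 kcal/mol above the complex of the two partners, with 2.05 Å for N8-C9 (bond order 0.50), 1.86 Å for N7-C2 (0.67).

The point at 50% of that stretch is not the path's end: its energy stands 76.5 kcal/mol above the minimum at the product end of the path. The step has a reaction energy of -64.8 kcal/mol in electronic energy between the minima at the two ends of the path at B3LYP-D3(BJ)/def2-SVP in the gas phase.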